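The reactant is one chain, and the whole change reads `C=N/[C:8](=[N:1]/[CH3:5])[O:3]N>>N[O:3][CH3:5].C=N[C:8]#[N:1]`. A central carbon carries three neighbours: a nitrogen doubly bonded to a methylene end, an imine nitrogen bearing a methyl group, and an oxygen bearing an amino group. C5-O3 forms, while C5-N1 and O3-C8 break. The reacting atoms close a ring of four atoms at the transition state.

The methyl group ends on the oxygen and a cyano group is left on the other fragment; where the path ends, the product molecules lie side by side in one complex.

In e, and in the order reactant end of the path, transition state, product end, the labelled atoms bear these IAO charges, at B3LYP-D3(BJ)/def2-SVP: C5 -0.27, -0.21, -0.16; N1 -0.34, -0.44, -0.27; C8 0.39, 0.30, 0.20; O3 -0.26, -0.23, -0.31.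

N1 is the imine nitrogen, placed between the methyl carbon C5 and the central carbon C8. In the calculation, N1 is more negative at the transition state than at either end of the path: by 0.10 e than at the reactant end, by 0.17 e than at the product end.

The Wiberg bond orders (IAO basis, at B3LYP-D3(BJ)/def2-SVP) of the bonds that change, again at the reactant end of the path, the transition state and the product end: C5-O3 0.00, 0.40, 0.97; C5-N1 1.02, 0.40, 0.00; O3-C8 1.03, 0.73, 0.00; C8-N1 1.77, 2.10, 2.74.

C5-N1 ties the methyl group to the imine nitrogen, and O3-C8 ties the aminooxy oxygen to the central carbon. By the computed orders, among the bonds that form or break the one furthest along at the transition state is C5-N1, which breaks, at 61% of its change in bond order; the one least far along is O3-C8, which breaks, at 29%.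

Over the bonds that form or break (C5-O3, C5-N1 and O3-C8), and not over those that only change their order, the synchronicity at the transition state comes to 0.81; at 1 all of them would have gone through the same share of their change in bond order.

The transition state has a single imaginary frequency of 501i cm-1; of the stretching of the three forming and breaking bonds in that mode C5-O3 makes up the largest share, 53%.

The Wiberg orders of an atom's own changing bonds, summed at the reactant end of the path, then at the transition state, then at the product end: N1 (C5-N1 and C8-N1): 2.79, 2.50, 2.74, with its lowest value at the transition state.

Where a labelled atom with two or more changing bonds is more negative at the transition state than at either end of the path, the sum of these bonds' orders is lowest at the transition state, by 0.10 or more against both ends, in 95 of every 100 such atoms in the steps computed for this set as this one was, neither lowest nor highest by that much in 5, and highest in 0; N1 belongs to the 95 with the lowest sum at the transition state.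

For the passage of the methyl group from nitrogen to oxygen across the four-atom ring the calculation gives a 90.3 kcal/mol barrier in electronic energy above the minimum at the reactant end of the path at ωB97M-V/def2-TZVP//B3LYP-D3(BJ)/def2-SVP in the gas phase.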